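`C/[CH:6]=[CH:7]/O.C[NH:9][CH:2]=O`

Notes to self on this step. C2-C7 forms, N9-C6 forms, N9-C2 breaks, and C7-C6 drops to a single bond. The partners are `C/[CH:6]=[CH:7]/O`, with its double bond between C6 and C7, and `C[NH:9][CH:2]=O`, where N9 carries a methyl group and is bonded to the formyl carbon C2. The product is `C[CH:6]([CH:7](O)[CH:2]=O)[NH:9]C`. In it C2 is bonded to C7 and N9 is bonded to C6, with the hydroxyl group still on C7 and the methyl group still on C6. So each carbon of the former double bond takes up one of the two fragments of the other molecule.

All of this happens in the same step, over one saddle point, where the reacting atoms C2, C7, C6 and N9 form a ring of four atoms. That saddle point and the minima on both sides were optimised at B3LYP-D3(BJ)/def2-SVP, and every other level here is a single point on those structures.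

How high is the saddle point above the two separated molecules? Which way does that barrier shift at M06-2X/def2-TZVP, and by how much? And at ωB97M-V/def2-TZVP?

The level is B3LYP-D3(BJ)/def2-SVP in the gas phase and the energies are given in electronic energy, unless something else is named; a barrier is counted from the separated molecules. Start with the shifts, one level at a time. Going from B3LYP-D3(BJ)/def2-SVP to M06-2X/def2-TZVP//B3LYP-D3(BJ)/def2-SVP, in electronic energy in the gas phase, raises the barrier, counted from the separated molecules, by 3.5 kcal/mol. Next in line, going from B3LYP-D3(BJ)/def2-SVP to ωB97M-V/def2-TZVP//B3LYP-D3(BJ)/def2-SVP, in electronic energy in the gas phase, raises the barrier, counted from the separated molecules, by 2.4 kcal/mol.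

Now the barriers themselves, in the same order, with the geometry's own level at the head of the line. Keeping the structures of the saddle point and of the minima on both sides as B3LYP-D3(BJ)/def2-SVP gave them, the barrier in electronic energy above the separated molecules in the gas phase is 55.4 kcal/mol at B3LYP-D3(BJ)/def2-SVP, 59.0 kcal/mol at M06-2X/def2-TZVP and 57.9 kcal/mol at ωB97M-V/def2-TZVP.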